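We start from the bonds, and we put the whole step on the board first: `[CuH:3]<-1(<-[C:1]2N(c3c(C)cccc3C)C=CN2c2c(C)cccc2C)<-[CH2:4]=[CH:5]1CS/C=C(/C)n1c(C(c2ccc(cc2)Br)=O)noc1=O>>[Cu:3](<-[C:1]1N(C=CN1c1c(cccc1C)C)c1c(C)cccc1C)[C@H:5]([CH3:4])CS/C=C(/C)n1c(noc1=O)C(=O)c1ccc(cc1)Br`

In the drawing C4-H3 forms, and Cu3-H3 and Cu3-C4 break. The step is the shift of a hydride from copper to the end carbon of a bound alkene.

Now we read the metal. At the start Cu3 holds a dixylyl imidazolylidene carbene. Besides that carbene, Cu3 holds H3 and, side-on, the terminal alkene C4-C5. C5 carries a thioether chain that ends in a ring of nitrogen, oxygen and carbon bearing a bromobenzoyl group. In the end structure Cu3 sits on C5, and C4 has become a methyl group.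

The drawing leaves us some questions. Which end of the alkene takes the hydrogen? The drawing set the direction of addition, the calculation did not find it, and the direction with Cu3 on C4 is not covered here. Does another group of the molecule compete for the copper hydride? No other reactive group of the molecule was tested. What spin state do we write on the board? All three points were computed as singlets.

We pause here before we read the shapes.

Behind the geometries and energies stands OrbMol v2, a neural network potential; OrbMol v2 aims to copy ωB97M-V/def2-TZVPD, and a small network trained at that level on similar steps corrected geometries and energies alike.

Now the geometry, point by point. Does the Cu3-H3 bond stretch much on the way up? At the outset Cu3-H3 is 1.57 Å, at the top 1.61 Å. What happens to the copper contact with C4? Cu3-C4 runs from 2.03 Å at the outset to 2.02 Å at the top. What does the alkene do meanwhile? At the outset C5-C4 is 1.38 Å, at the top 1.45 Å. How far along is the new bond? At the top C4-H3 is 1.57 Å. Where does the carbene stand? Cu3-C1 is 1.91 Å at the top. We stop the geometry there: bond lengths at the end are left out, as too few were checked.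

Now we turn to the energies. How much does the step cost, and where does it land?

Barriers count from the first minimum, in gas-phase electronic energy.

We write down a climb of 14.4 kcal/mol to the saddle point.

A single initial conformer underlies the barrier.

The end lies 19.3 kcal/mol below the start. Beside it we also write a barrier that comes to 33.7 kcal/mol for the way back. One caution stays on the board: zero-point energy is not part of the electronic energies, while a hydrogen moves in this step.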